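`CC[C:9]#[N+:1][N-:7]c1ccccc1.OC[C:4]#[CH:8]`

Two bonds have to be made in this step, C9-C8 and N7-C4, and you can find both in the reaction as drawn: `CC[C:9]#[N+:1][N-:7]c1ccccc1.OC[C:4]#[CH:8]>>CC[c:9]1[n:1][n:7](-c2ccccc2)[c:4](CO)[cH:8]1`. Nothing has to be broken outright: every atom on the left reappears on the right. Read the left side with me. C9 carries the ethyl group and is joined by a triple bond to N1, which has the formal positive charge. N1 is joined to N7, which has the formal negative charge and carries the phenyl ring. Now take the other molecule, where C8 and C4 are joined by a triple bond. C8 is the end carbon with its one hydrogen, and C4 carries the hydroxymethyl group. On the right, you find the ethyl group on C9, the phenyl ring on N7 and the hydroxymethyl group on C4. The product as drawn has a five-membered ring with two nitrogens bonded to each other. As drawn, from left to right, this step is a 1,3-dipolar cycloaddition of a nitrile imine to an alkyne.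

You need two conventions in hand for what comes next. Energies are given in electronic energy at B3LYP-D3(BJ)/def2-SVP in the gas phase and a barrier is counted from the complex of the two partners, unless something else is named. Also, by bond order is meant the Wiberg bond order in the IAO basis.

Now walk the path with me, starting from the reactant end. Where does the transition state lie? The transition state comes at 16% of the stretch of the path in which the bonds change. Look there at the atoms C9 and C8, then at N7 and C4. 16% of the way along the stretch of the path in which the bonds change, the electronic energy at B3LYP-D3(BJ)/def2-SVP in the gas phase lies 8.5 kcal/mol above the complex of the two partners; C9-C8 measures 2.21 Å (bond order 0.26), N7-C4 measures 2.68 Å (0.13).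

How high is the climb? The calculation gives a barrier of 8.5 kcal/mol at B3LYP-D3(BJ)/def2-SVP in the gas phase, in electronic energy, above the complex of the two partners. Beside it stands a barrier of 11.5 kcal/mol at ωB97M-V/def2-TZVP//B3LYP-D3(BJ)/def2-SVP in the gas phase, in electronic energy, above the complex of the two partners.

How far have the two forming bonds come at the transition state? At the transition state the two forming bonds stand, on average, at 15% of their change in bond order; under 40% counts as early and over 60% as late, so it is early; the per cent of the stretch measures something else, the place on the way.

Do C9-C8 and N7-C4 change together, or one after the other? Along the path C9-C8 changes before N7-C4. And where along the stretch does each of them reach the midpoint of its change? C9-C8 has made half of its change by 33% of the stretch of the path in which the bonds change, and N7-C4 has made half of its change by 60% of that stretch. The path has a single stage.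

Go on now to a second place on the path, and look again at C9-C8 and at N7-C4, the two bonds of the new ring.

74% of the way along the stretch of the path in which the bonds change, the electronic energy at B3LYP-D3(BJ)/def2-SVP in the gas phase lies 47.5 kcal/mol below the complex of the two partners; C9-C8 measures 1.48 Å (bond order 1.10), N7-C4 measures 1.83 Å (0.82).

The path goes on beyond the point at 74% of that stretch: the energy there is still 48.6 kcal/mol above the minimum at the product end of the path. The computed step has a reaction energy of -96.1 kcal/mol at B3LYP-D3(BJ)/def2-SVP in the gas phase, in electronic energy, between the minima at the two ends of the path.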